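Let us put the two structures on the board, `O=C=CCC=O` on the left and `C=CC(=O)C=O` on the right, and begin where the forecaster began. The forecaster thought of a formyl group wandering along a ketene skeleton. We can read the framework off the drawing with labels, `O=[C:3]=[CH:8][CH2:5][CH:2]=O`. The formyl carbon C2 hangs on the methylene carbon C5. C5 is joined to C8, and C8 is doubly bonded to the ketene carbon C3, which carries its own oxygen. On the product side, `O=[C:3]([CH:2]=O)[CH:8]=[CH2:5]`, C2 is attached to C3, and C5 is a terminal methylene end. So C2-C3 forms and C5-C2 breaks. C5-C8 rises to a double bond, and C8-C3 drops to a single bond. The reacting atoms C2, C3, C8 and C5 close a ring of four atoms at the transition state.

Now the reasoning toward the guesses. The forecaster reasoned that a migrating carbonyl carbon brings its own pi system along, and it reasoned that this would let the two partial bonds exchange through a bridged arrangement. It thought of C3 as a ready point of attack, which should ease the shift. Against that, the forecaster judged that a four-membered cyclic arrangement with two stretched carbon-carbon contacts would be costly. The barrier was expected to lie above those of six-centre pericyclic processes, yet it was expected to stay below a homolytic cleavage. For the geometry, the forecaster pictured C2 roughly midway between C3 and C5. The breaking bond should be the somewhat longer of the two, since the forecaster thought the product the more stable side, but that inference is mistaken: by Hammond's postulate, a more stable product would point to an earlier saddle point, with the breaking bond less stretched. On the position of the saddle point along the path, the forecaster expected neither extreme but the middle.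

We turn to the calculation, and we take geometry before anything else. At the reactant end the optimised structure has C5-C2 at 1.52 Å at the reactant end of the path. At the saddle point we find C5-C2 at 2.03 Å at the transition state. For this contact, the forecast of 2.12 Å for C5-C2 came out 0.09 Å too long, which counts as a hit. The other partner of C2 comes next: the saddle point shows C2-C3 at 1.97 Å, on its way to C2-C3 at 1.54 Å at the product end of the path. The blind forecast of 2.05 Å for C2-C3 at the transition state came out 0.08 Å too long, which counts as a hit. The saddle point carries a single imaginary frequency of 879i cm-1, and within that motion C5-C2 makes up 62% of the stretching of the two forming and breaking bonds in the imaginary mode.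

How far have the bonds come? A word on definitions: bond orders are Wiberg bond orders in the IAO basis and charges are IAO charges, at B3LYP-D3(BJ)/def2-SVP. The computed structure has a bond order of 0.39 for C2-C3 at the transition state and a bond order of 0.44 for C5-C2. Along the backbone it has a bond order of 1.25 for C5-C8 and a bond order of 1.22 for C8-C3. Expressed as progress, C2-C3 has covered 41% of the way to its product bond order, and C5-C2 has covered 55% of the way to its product bond order. Over the pair, the two forming and breaking bonds have made 48% of their change in bond order on average. As to where the saddle point lies, the blind forecast that the transition state would be central holds: the saddle point is central. And for the course of the path, along the path the bonds change in one stage.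

That leaves the energies. Our convention on the board: what follows is electronic energy at ωB97M-V/def2-TZVP on geometries from B3LYP-D3(BJ)/def2-SVP in the gas phase wherever nothing else is named, with each barrier counted from the minimum at the reactant end of the path. Between the two ends the calculation gives a reaction energy of 1.7 kcal/mol in electronic energy between the minima at the two ends of the path at ωB97M-V/def2-TZVP//B3LYP-D3(BJ)/def2-SVP in the gas phase. Over the four-membered saddle point we get a 70.1 kcal/mol barrier in electronic energy above the minimum at the reactant end of the path at ωB97M-V/def2-TZVP//B3LYP-D3(BJ)/def2-SVP in the gas phase. On that height, the blind forecast of 38.0 kcal/mol for the barrier in electronic energy above the minimum at the reactant end of the path at ωB97M-V/def2-TZVP//B3LYP-D3(BJ)/def2-SVP in the gas phase came out 32.1 kcal/mol too low.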